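A: The step as drawn is `c1c(C)ccc([C@@H]2C(=C(N(c3c2c(=O)[nH]c(n3CC)=O)[C:4](=[O:6])[O:8][C:1]([CH3:3])(C)C)C)C(=O)OCC=C)c1>>[C:4]([OH:6])(N1C(=C(C(=O)OCC=C)[C@H](c2c([nH]c(n(CC)c21)=O)=O)c1ccc(C)cc1)C)=[O:8].C[C:1](C)=[CH2:3]`. O6-H3 has to form, while O8-C1 and C3-H3 have to break.

B: And the bonds between the heavier atoms?

A: In the drawing, C4-O6 drops to a single bond, C4-O8 becomes a double bond, and C1-C3 rises to a double bond.

B: What sits on the reacting atoms?

A: C1 carries two methyl groups besides C3, and O8 links it to C4. C4 stands on a ring nitrogen and bears O6 as its carbonyl oxygen. H3 is one of the three hydrogens on C3.

B: And what do the products look like?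

A: One product keeps the ring, with O6 bearing the former H3 and with O8 doubly bonded to C4. The other is `[CH2:3]=[C:1](C)C`, in which C1 and C3 share the double bond.

The drawing shows a loss of isobutene from a tert-butyl carbamate.

B: At the transition state, how long are O6-H3, O8-C1 and C3-H3?

A: The calculation yields an O6-H3 separation of 1.45 Å and O8-C1 at 2.29 Å and C3-H3 at 1.23 Å at the saddle.

B: What stands beside those in the reactant?

A: The two bonds that break there are O8-C1 at 1.47 Å at the reactant end of the path and C3-H3 at 1.09 Å at the reactant end of the path.

B: And the new bond in the product?

A: That one is O6-H3 at 0.98 Å at the path's end.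

B: What do the bond orders say at the transition state?

A: Here Wiberg bond orders stem from GFN2-xTB. For the three bonds that form or break, the optimised structure shows an O6-H3 bond order of 0.25 at the saddle point, an O8-C1 bond order of 0.15 and a C3-H3 bond order of 0.56.

B: And the three bonds in the heavier framework?

A: Those come out with a C4-O6 bond order of 1.38, a C4-O8 bond order of 1.49 and a C1-C3 bond order of 1.36.

B: How large is the barrier?

A: For the energies, values are gas-phase electronic energy, counted from the reactant-side minimum. Both energies and geometries come from OrbMol v2 (a neural network potential). The potential aims to copy ωB97M-V/def2-TZVPD. A small network taught on like steps at the potential's target DFT level corrected each electronic energy. The computed step has a barrier that comes to 38.7 kcal/mol. The barrier comes from one starting conformer.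

B: Where does the step finish?

A: The calculation finds a reaction energy that comes to 11.8 kcal/mol from start to end of the path, the products staying together as one complex. Zero-point energy is missing from the electronic energies, while a hydrogen moves in this step.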